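`C[C:8](C)=[S+:5][O-:1].c1cncc(C[C:7]#[CH:3])c1`

Let us begin with the ring of five reacting atoms: C8, S5, O1, C3 and C7. On the board we have `C[C:8](C)=[S+:5][O-:1].c1cncc(C[C:7]#[CH:3])c1>>C[C:8]1(C)[S:5][O:1][CH:3]=[C:7]1Cc1cccnc1`. The step drawn here, read from left to right, is a 1,3-dipolar cycloaddition of a sulfine (a thiocarbonyl oxide) to an alkyne. We read the drawing around that ring. C8 carries two methyl groups and is joined to S5, which holds O1. The other partner ends in the triple bond C7-C3: C7 bears the methylene group that leads to the pyridine ring, and C3 bears a hydrogen. Two bonds form, C8-C7 and O1-C3. C8-S5 drops to a single bond. The bond between C3 and C7 is drawn double in the product, where it was triple.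

So what stands open? How high is the saddle point of this step? Which of several numbers do we call its barrier? Does each term of the energy move it, and in which direction? And where does the step end?

We fix our convention: barriers are counted from the separated molecules; unless something else is named they are given in electronic energy, in the gas phase, at ωB97M-V/def2-TZVP//B3LYP-D3(BJ)/def2-SVP. On that footing the calculation gives a barrier of 24.4 kcal/mol in electronic energy above the separated molecules at ωB97M-V/def2-TZVP//B3LYP-D3(BJ)/def2-SVP in the gas phase.

Now we walk through the kinds of energy, one at a time. The zero-point term comes in next, and the saddle point stands at a barrier of 25.7 kcal/mol in electronic energy with zero-point energy above the separated molecules at ωB97M-V/def2-TZVP//B3LYP-D3(BJ)/def2-SVP in the gas phase. For the shift itself, going from electronic energy to electronic energy with zero-point energy at B3LYP-D3(BJ)/def2-SVP in the gas phase raises the barrier, counted from the separated molecules, by 1.3 kcal/mol. Enthalpy is the next column, with a barrier of 25.0 kcal/mol in enthalpy above the separated molecules at ωB97M-V/def2-TZVP//B3LYP-D3(BJ)/def2-SVP in the gas phase. As for its shift, going from electronic energy to enthalpy at B3LYP-D3(BJ)/def2-SVP in the gas phase moves the barrier, counted from the separated molecules, by 0.6 kcal/mol, which counts as about the same.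

Free energy comes next, and we write a barrier of 39.5 kcal/mol in free energy (harmonic, 1 atm) above the separated molecules at ωB97M-V/def2-TZVP//B3LYP-D3(BJ)/def2-SVP in the gas phase. Here going from electronic energy to free energy (harmonic, 1 atm) at B3LYP-D3(BJ)/def2-SVP in the gas phase raises the barrier, counted from the separated molecules, by 15.1 kcal/mol. How do the low modes enter? Their treatment after Grimme gives a barrier of 40.1 kcal/mol in free energy (low modes after Grimme, 1 atm) above the separated molecules at ωB97M-V/def2-TZVP//B3LYP-D3(BJ)/def2-SVP in the gas phase.

A standard state for dissolved molecules places each of them at unit molar concentration, in place of unit pressure. The harmonic treatment then has a barrier of 37.6 kcal/mol in free energy (harmonic, 1 M) above the separated molecules at ωB97M-V/def2-TZVP//B3LYP-D3(BJ)/def2-SVP in the gas phase. The treatment after Grimme has a barrier of 38.2 kcal/mol in free energy (low modes after Grimme, 1 M) above the separated molecules at ωB97M-V/def2-TZVP//B3LYP-D3(BJ)/def2-SVP in the gas phase.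

The path ends with a -40.0 kcal/mol reaction energy in electronic energy between the minima at the two ends of the path at ωB97M-V/def2-TZVP//B3LYP-D3(BJ)/def2-SVP in the gas phase. The same path carries a -49.3 kcal/mol reaction energy in electronic energy between the minima at the two ends of the path at B3LYP-D3(BJ)/def2-SVP in the gas phase.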